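Which bonds have to be made and broken in `C[B:6](C)[CH2:1]/[CH:4]=[CH:9]\c1ccc(Cl)cc1>>C[B:6](C)[C@@H:9](c1ccc(Cl)cc1)[CH:4]=[CH2:1]`, and how high is the barrier of this step?

B6-C9 has to be made and B6-C1 has to be broken. As drawn, from left to right, this step is a 1,3-borotropic shift of an allylboron compound.

Take the reactant atom by atom. Boron B6 is three-coordinate and neutral as drawn: it carries two methyl groups and the methylene carbon C1. C1 bears two hydrogens and is bonded to B6 and to C4. C4 bears one hydrogen and is joined by a double bond to C9. C9 bears one hydrogen and a para-chlorophenyl group, with the chlorine on the ring position opposite the point of attachment to C9. The double bond C4-C9 is drawn with C1 and the aryl group on the same side. No atom of the molecule carries a formal charge.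

The reacting atoms are therefore B6 and the three-carbon chain C1, C4 and C9, with boron attached at the C1 end of that chain in the reactant and at the C9 end in the product. In the same step as the two changes at boron, C1-C4 rises to a double bond and C4-C9 drops to a single bond. The two methyl groups on B6 and the para-chlorophenyl group on C9 keep their bonds throughout.

New in the product are the boron bond at C9 and a terminal vinyl group, in which C1 is a methylene end. C9 now bears B6, a hydrogen, the aryl group and C4. These are four different substituents, and C9 is a stereocentre, drawn as one hand.

In this class one molecule passes through the saddle point; level, geometries and harmonic frequencies: B3LYP-D3(BJ)/def2-SVP; an ideal gas, 298.15 K, 1 atm; barriers count from the reactant at its lowest located minimum. Added here are the changes in zero-point energy and thermal enthalpy and the entropy term, which is minus the temperature times the change in entropy. 16.8 kcal/mol in electronic energy, 21.0 kcal/mol in free energy: a correction of +4.2 kcal/mol. The entropy term alone comes to +4.1 kcal/mol: a single molecule keeps its translation and nearly all its rotation on the way to the saddle point. In the 131 reactions counted for this class the median correction is +2.8 kcal/mol, four in five from +1.4 kcal/mol to +4.1 kcal/mol; here it lies over that range. A margin of 1.4 kcal/mol around the electronic barrier plus 2.8 kcal/mol took in at least four in five of these reactions: keep it for a further reaction. This reaction's own sum, 19.6 kcal/mol, misses the computed 21.0 kcal/mol by 1.4 kcal/mol: inside the margin; the margin is the longer of that range's two sides from the median, so a reaction beyond the end nearer the median can still lie inside it.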